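`C[c:9]1nc[cH:1][n:5][n:6]1.C[C:3]#[C:7]Br`

Of the bonds C9-C7, C1-C3, C9-N6 and N5-C1, which have to be made and which have to be broken in `C[c:9]1nc[cH:1][n:5][n:6]1.C[C:3]#[C:7]Br>>C[c:9]1nc[cH:1][c:3](C)[c:7]1Br.[N:5]#[N:6]`?

The step drawn here, read from left to right, is a Diels-Alder reaction of a triazine or pyridazine with an alkyne in which dinitrogen leaves in the same kinetic step. From the saddle point the path followed at this level leads down to the aromatic ring and dinitrogen and passes the bicyclic adduct's geometry without stopping at a minimum.

C9-C7 and C1-C3 are the two new bonds on the product side. C9-N6 and N5-C1 are the two that break.

What are the two molecules on the reactant side? One is a triazine, a six-membered ring of three nitrogen and three carbon atoms. The other is an alkyne with a methyl group at one end and a bromine atom at the other.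

What sits at the reacting atoms? In the triazine, C9 carries a methyl group and is bonded to N6 and to the ring's third nitrogen. C1 carries a hydrogen and is bonded to N5 and to the remaining ring carbon. In the alkyne, C3 carries the methyl group and C7 the bromine atom, with the triple bond C7-C3 between them.

What stands on the product side? One molecule is a pyridine, a six-membered ring with one nitrogen atom. In that ring, C7 stands between the two methyl-bearing carbons C9 and C3, and C7-C3 is a ring bond. The other molecule is dinitrogen, in which N5 and N6 share a triple bond, whereas N6-N5 is a ring bond in the triazine.

Electronic energies in the gas phase are used throughout; each reaction energy is taken between the separate, relaxed molecules of the two sides; the two levels differ in how the energy is computed, not in the structures: the geometries are those of B3LYP-D3(BJ)/def2-SVP.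

The reaction energy of this step is -96.5 kcal/mol at B3LYP/def2-SVP, -101.8 kcal/mol at B3LYP-D3(BJ)/def2-SVP, a shift of -5.3 kcal/mol.

Among the 156 steps counted for this class, shifts run from -5.6 kcal/mol to -2.8 kcal/mol in eight cases of ten, with a median of -3.9 kcal/mol; this step, one of those counted, lies inside that span.

For a further step in this class, the reaction energy at B3LYP-D3(BJ)/def2-SVP is estimated as the one at B3LYP/def2-SVP less 3.9 kcal/mol, give or take 1.7 kcal/mol, that span's farthest reach from its median; such a margin covers the move from one level to the other and says nothing of the error left at the second.

Applied to this step, the rule turns -96.5 kcal/mol into -100.4 kcal/mol (less 3.9 kcal/mol); at B3LYP-D3(BJ)/def2-SVP the calculation gives -101.8 kcal/mol; the two values lie 1.4 kcal/mol apart, inside the margin.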